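`C[Si](C)(C)[N:3]=[N+:5]=[N-:1].N#C[C:7]#[C:8]C#N>>C[Si](C)(C)[n:3]1[n:5][n:1][c:8](C#N)[c:7]1C#N`

`Fc1cccc([N:3]=[N+:5]=[N-:1])c1.N#C[C:7]#[C:8]C#N>>N#C[c:7]1[n:3](-c2cccc(F)c2)[n:5][n:1][c:8]1C#N`

The two reactions shown share their class: either one, taken from left to right as drawn, is a 1,3-dipolar cycloaddition of an azide to an alkyne.

One swap separates the two structures: the group on N3 is trimethylsilyl in the trimethylsilyl member and 3-fluorophenyl in the 3-fluorophenyl member. Everything else in the drawing I can note once for both. Left-hand side: two molecules, an azide with its chain N3, N5, N1, and an alkyne whose C7 and C8 each carry a cyano group. The azide is drawn with a formal plus charge on N5 and a formal minus charge on N1. Right-hand side: one molecule, built on a five-membered ring of N3, N5, N1, C8 and C7, drawn with no formal charges. New on the right are N3-C7 and N1-C8, the two bonds that form. No link between labelled atoms is gone; C7-C8, a triple bond on the left, stands as a ring bond on the right. Now the position of the group: it sits directly on N3 on both sides, and N3 is one of the atoms whose bonds change. On the left N3 is an end of the azide chain; on the right it is a ring atom bonded to N5 and C7. The trimethylsilyl group is attached through its silicon, the 3-fluorophenyl group through a ring carbon. The fluorine sits on the meta carbon of that phenyl ring, two ring bonds from the carbon bonded to N3.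

Neither the level nor the medium changes: each number is a reaction energy at B3LYP-D3(BJ)/def2-SVP in the gas phase; lower means more negative or less positive, and a lower member is named only where the two differ by more than 1.0 kcal/mol; either member's reaction energy is a difference between the separate, relaxed molecules of the two sides: right-hand side less left-hand side; the same structures, optimised at B3LYP-D3(BJ)/def2-SVP, are used for both kinds of energy, and the harmonic frequencies come from that level; zero-point correction means adding, for each molecule, the energy that its harmonic vibrations keep at absolute zero. The trimethylsilyl member has a reaction energy of -65.4 kcal/mol in electronic energy, the 3-fluorophenyl member one of -64.4 kcal/mol; with a difference of 1.0 kcal/mol no lower member is named. In the zero-point-corrected energy the trimethylsilyl member shows a reaction energy of -61.8 kcal/mol, the 3-fluorophenyl member one of -60.7 kcal/mol; the two differ by 1.1 kcal/mol, with the trimethylsilyl member the lower. The 3-fluorophenyl member's reaction energy less the trimethylsilyl member's equals the energy of an exchange on paper, in which the 3-fluorophenyl member's reaction runs forwards and the trimethylsilyl member's backwards. The shifts from electronic energy to the zero-point-corrected energy are +3.6 kcal/mol (the trimethylsilyl member) and +3.7 kcal/mol (the 3-fluorophenyl member): the difference goes from +1.0 kcal/mol to +1.1 kcal/mol, a change of 0.1 kcal/mol. Within the class (697 counted pairs from 504 reactions), the median sizes are 5.0 kcal/mol for the shift of a reaction energy and 0.1 kcal/mol for the change of a difference; in eight pairs out of ten the change stays at 0.3 kcal/mol or less; 438 pairs can be ranked in electronic energy, and in the zero-point-corrected energy the ranking is unchanged in 424, reversed in none and lost, as too close, in 14; this pair was itself counted for the class. In the case of one more pair from this class, the difference in the zero-point-corrected energy can be put equal to the one in electronic energy, a rule that is off by 0.3 kcal/mol or less eight times out of ten; in 424 of the 438 ranked pairs the lower member stays the same; a difference changes by 0.1 kcal/mol in the median, a reaction energy on its own shifts by 5.0 kcal/mol: at least twice as much; the accuracy of the harmonic treatment is not what these counts test. This pair: a change of 0.1 kcal/mol in the difference, within the 0.3 kcal/mol that covers eight pairs in ten; no ranking can be given in electronic energy; in the zero-point-corrected energy the trimethylsilyl member is the lower.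

How often such an estimate holds was counted on some computed cases of the class; for further cases it may hold less often.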